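`Brc1ccc([C:8]2=[CH:9][CH2:6][CH:3]=[CH:1][CH2:11]2)cc1`

What sits on and next to the reacting atoms? C6 and C11 are the two ring methylene carbons, each bearing two hydrogens, and a para-bromophenyl group stands on C8, the ring neighbour of C11: `Brc1ccc([C:8]2=[CH:9][CH2:6][CH:3]=[CH:1][CH2:11]2)cc1>>Brc1ccc(-[c:8]2[cH:9][cH:6][cH:3][cH:1][cH:11]2)cc1.[H][H]`.

As drawn, from left to right, this step is a loss of dihydrogen from a cyclohexa-1,4-diene to an arene.

Where do the double bonds of the ring stand? C8 is doubly bonded to C9, and C1 to C3. C6 is joined to C9 and C3, while C11 is joined to C8 and C1, and each methylene carbon stands between the two double bonds of the six-membered ring.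

Which bonds to hydrogen change? The C6-H6 bond and the C11-H11 bond break, and the H6-H11 bond forms, which gives `[H][H]`.

What is new in the ring of `Brc1ccc(-[c:8]2[cH:9][cH:6][cH:3][cH:1][cH:11]2)cc1`? C6-C9, C6-C3, C8-C11 and C11-C1, drawn single in the reactant, gain double-bond character. C9-C8 and C1-C3, drawn double there, are now bonds of the arene ring, and C6 and C11 each bear one hydrogen.

Counted from the reactant at its lowest located minimum: electronic energies, gas phase, geometries from B3LYP-D3(BJ)/def2-SVP throughout. Between B3LYP-D3(BJ)/def2-SVP and B3LYP-D3(BJ)/def2-TZVP this step's barrier moves by +0.3 kcal/mol: from 46.0 kcal/mol to 46.3 kcal/mol. Of its class 100 steps are computed alike: for them that move has a median of +0.4 kcal/mol, and eight of ten lie between +0.2 kcal/mol and +0.6 kcal/mol: this step lies inside that span. What carries over to a next step computed alike is the barrier at B3LYP-D3(BJ)/def2-SVP plus the class's median, with an allowance of 0.2 kcal/mol, as an estimate of the barrier at B3LYP-D3(BJ)/def2-TZVP: of the steps counted, eight of ten or more bear that out. Left as it stands, this step's 46.0 kcal/mol at B3LYP-D3(BJ)/def2-SVP lies 0.3 kcal/mol from its barrier at B3LYP-D3(BJ)/def2-TZVP; the class's median added gives a sum of 46.4 kcal/mol, 0.1 kcal/mol away: within the allowance. The 100 steps counted include this step.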